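At the reactant end of the path, before any bond has started to change, there are two molecules: the azimine `C/N=[N+](\C)[N-]C(=O)OC` and the alkyne `CC#CC(F)(F)F`. With labels on the reacting atoms, the step as drawn is `COC(=O)[N-:6]/[N+:1](C)=[N:7]/C.C[C:9]#[C:4]C(F)(F)F>>COC(=O)[N:6]1[N:1](C)[N:7](C)[C:9](C)=[C:4]1C(F)(F)F`. As drawn, from left to right, this step is a 1,3-dipolar cycloaddition of an azimine to an alkyne.

The azimine is a chain of three nitrogen atoms. N6, at one end, carries the formal negative charge and the methoxycarbonyl group. N1, in the middle, carries the formal positive charge and a methyl group. N7, at the other end, is joined to N1 by the drawn double bond and also carries a methyl group. The two ends of the alkyne are distinct: C9 bears a methyl group, C4 bears a trifluoromethyl group, and the triple bond runs between them. None of the five reacting atoms carries a hydrogen, and each bears one substituent outside the atoms that react.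

Two bonds form in this step: N7-C9 and N6-C4. The pairing as drawn therefore places the methyl-bearing carbon C9 on the methyl-bearing nitrogen N7, and the trifluoromethyl-bearing carbon C4 on N6, the nitrogen with the methoxycarbonyl group. No bond of the drawn skeleton breaks. N7-N1 drops to a single bond. C9-C4, a triple bond in the alkyne, is drawn as a double bond in the product. N1-N6 is drawn single in both the azimine and the product.

The product, `COC(=O)[N:6]1[C:4](C(F)(F)F)=[C:9](C)[N:7](C)[N:1]1C`, is a ring of five atoms, three nitrogens in a row and two carbons joined by the one double bond of the ring. Going round it from N6, the substituents are the methoxycarbonyl group on N6, methyl groups on N1, N7 and C9, and the trifluoromethyl group on C4. The drawing of the product has no formal charges, and each of the three ring nitrogens has three single bonds. Between these two ends lies the saddle point, where the reacting atoms N6, N1, N7, C9 and C4 form a ring of five atoms.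

Energies are electronic, at B3LYP-D3(BJ)/def2-SVP in the gas phase, counted from the complex of the two partners; how far a bond has come means the share made of its change in Wiberg bond order between the path's two ends. The step has a barrier of 17.7 kcal/mol and a reaction energy of -54.3 kcal/mol. The saddle point in numbers: N7-C9 2.17 Å (bond order 0.33) and N6-C4 2.15 Å (bond order 0.30). 30%: so far, on the mean, the two forming bonds have come at the saddle point; over 158 steps of the class, computed alike, the median is 30%, and the middle eight tenths run from 28% to 32%: this step lies inside that span. Up to a reaction energy of -51.5 kcal/mol, their median, these steps make up the more downhill half, with saddle points at a median of 29%; the other half at 30%: in this class the two halves do not part clearly; this step is of the more downhill half. Three classes, computed alike and ordered by their median reaction energies, each with that median and, behind it, the median of how far the bonds have come at its saddle points: this step's class, 158 steps: -51.5 kcal/mol, 30%; a [2+2] cycloaddition of a ketene with a carbonyl compound to a beta-lactone, 342 steps: -30.7 kcal/mol, 34%; an azide-tetrazole ring closure, 382 steps: +0.9 kcal/mol, 36%. At the more reliable ωB97M-V/def2-TZVP the median reaction energy for the azide-tetrazole ring closure would be about -5 kcal/mol in place of +0.9 kcal/mol, so over half of the steps counted for it are downhill, not uphill.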